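The trifluoromethyl member is drawn as `O=[C:4]1[CH:5]=[C:9](c2ccccc2)[C@@H:3]1C(F)(F)F>>O=[C:4]=[CH:5]/[C:9](c1ccccc1)=[CH:3]\C(F)(F)F`, and the dimethoxymethyl member as `COC(OC)[C@H:3]1[C:4](=O)[CH:5]=[C:9]1c1ccccc1>>COC(OC)/[CH:3]=[C:9](/c1ccccc1)[CH:5]=[C:4]=O`.

One class holds both reactions shown: taken from left to right as drawn, either one is an electrocyclic ring opening of a cyclobutenone to a vinylketene.

The two reactions differ in a single place: the trifluoromethyl member carries a trifluoromethyl group on C3, and the dimethoxymethyl member carries there a dimethoxymethyl group, a carbon bearing two methoxy groups and one hydrogen. On the left-hand side of each reaction stands a cyclobutenone, a ring of four carbon atoms with a ketone carbonyl, one ring double bond and a phenyl group on one of the alkene carbons. On the right-hand side stands an open-chain vinylketene, whose chain runs from the oxygen through C4, C5 and C9 to C3. The changes in bonding are the same for both reactions. The C4-C3 bond of the left-hand side is gone on the right, and no ring remains apart from the phenyl group. C4-C5 rises to a double bond, which gives C4 two double bonds, one to oxygen and one to C5. C9-C3 also rises to a double bond, and C5-C9 drops to a single bond. The changed group stands on C3 on both sides, directly on an atom whose bonds change. On the left, C3 is a ring carbon bonded to C4, to C9, to a hydrogen and to the group. On the right, C3 is the terminal alkene carbon of the chain, bonded to C9, to a hydrogen and to the group.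

Lower means more negative or less positive, and a lower member is named only where the two differ by more than 1.0 kcal/mol; one definition serves both members: right-hand side less left-hand side, taken between the reactant and the product, each at its lowest located minimum; structures are not part of the comparison: reactants and products are those optimised at B3LYP-D3(BJ)/def2-SVP for both levels; the reaction energies compared are electronic ones, for the gas phase.

Taken at M06-2X/def2-TZVP, the reaction energy is -1.1 kcal/mol in the trifluoromethyl member's case and 0.7 kcal/mol in the dimethoxymethyl member's; the trifluoromethyl member's reaction energy is the lower of the two, by 1.8 kcal/mol.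

The trifluoromethyl member has a reaction energy of 1.0 kcal/mol at ωB97M-V/def2-TZVP, the dimethoxymethyl member one of 3.0 kcal/mol; the difference comes to 2.0 kcal/mol, and the lower value belongs to the trifluoromethyl member.

Subtracting the trifluoromethyl member's reaction energy from the dimethoxymethyl member's gives the energy of a formal exchange: the dimethoxymethyl member's reaction forwards, the trifluoromethyl member's backwards.

On going from M06-2X/def2-TZVP to ωB97M-V/def2-TZVP the reaction energy of the trifluoromethyl member shifts by +2.1 kcal/mol, the one of the dimethoxymethyl member by +2.3 kcal/mol; with its sign, the difference is +1.8 kcal/mol before and +2.0 kcal/mol after the change, 0.2 kcal/mol apart.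

From 307 reactions of this class 350 pairs were formed and counted: the median sizes are 2.4 kcal/mol for the shift of a reaction energy and 0.3 kcal/mol for the change of a difference; in eight pairs out of ten the change stays at 0.6 kcal/mol or less; a lower member is named at M06-2X/def2-TZVP in 247 pairs; at ωB97M-V/def2-TZVP that member stays lower in 229, gives way in none, and the call is too close in 18; that count includes this pair.

Looking ahead to the next pair of this class, take the difference as it stands at M06-2X/def2-TZVP and use that value at ωB97M-V/def2-TZVP: eight pairs out of ten stay within 0.6 kcal/mol; the ranking is kept in 229 of 247 ranked pairs; single reaction energies are shifted at least twice as much, 2.4 kcal/mol against 0.3 kcal/mol in the median; what is measured is the change of level, not the error of either level.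

For this pair the rule is off by 0.2 kcal/mol, a miss within the 0.6 kcal/mol that covers eight pairs in ten; at M06-2X/def2-TZVP as at ωB97M-V/def2-TZVP, the lower reaction energy belongs to the trifluoromethyl member.

How often such an estimate holds was counted on some computed cases of the class; for further cases it may hold less often.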